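`CS/[CH:8]=[CH:4]/[CH:2]=[CH2:1].C/[CH:5]=[CH:6]/C#N`

You asked me: when only the group on C8 of the diene changes, what happens to the barrier of this cycloaddition?

Let us begin with what sits on the reacting atoms, taking the methylthio member as our drawing: `CS/[CH:8]=[CH:4]/[CH:2]=[CH2:1].C/[CH:5]=[CH:6]/C#N>>CS[C@H:8]1[CH:4]=[CH:2][CH2:1][C@@H:6](C#N)[C@@H:5]1C`. The dienophile is `C/[CH:5]=[CH:6]/C#N` in all four members. Its C5 bears a methyl group and its C6 bears a cyano group. On the diene, C1 is a methylene end, C2 and C4 are the two inner carbons, and C8 is the terminus that carries the group we vary. Two bonds form, C1-C6 and C8-C5, so the methylene end meets the cyano-bearing carbon and C8 meets the methyl-bearing carbon. The reacting atoms make a ring of six atoms at the transition state. Meanwhile C4-C8, C1-C2 and C6-C5 each drop to a single bond, and C2-C4 rises to a double bond.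

The four dienes are `[CH2:1]=[CH:2]/[CH:4]=[CH:8]/SC`, `[CH2:1]=[CH:2]/[CH:4]=[CH:8]/OC(C)=O`, `[CH2:1]=[CH:2]/[CH:4]=[CH:8]/Cl` and `[CH2:1]=[CH:2]/[CH:4]=[CH:8]/C#N`. The change therefore sits directly on a reacting atom, one bond away from the new C8-C5 bond. Three of the groups reach C8 through an atom other than carbon: sulfur in the methylthio group, oxygen in the acetoxy group, and the chlorine atom itself in the chloro member. The cyano group reaches C8 through carbon. The acetoxy oxygen also carries a carbonyl carbon, and the methylthio sulfur carries a methyl group.

What might someone say with only these drawings in hand? The forecaster reasoned that the cyano group of the dienophile would pull electron density away from C5 and C6. It reasoned that a diene with more electron density should then meet a lower barrier. The methylthio group was expected to donate best through its sulfur lone pair and to give the lowest barrier. The forecaster argued that the acetoxy group would come second because its oxygen lone pair would be shared with the carbonyl. The forecaster judged that chlorine would give little net donation and would stand third. The forecaster expected that a cyano group on the diene would withdraw strongly and would give the highest barrier of the four.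

Now we need energies, and one convention comes in here: unless something else is named, an energy here is an electronic energy at ωB97M-V/def2-TZVP on geometries from B3LYP-D3(BJ)/def2-SVP in the gas phase, and a barrier is counted from the separated molecules. Each member's transition state is the endo one; the exo paths are not compared here. Concerning the sequence, the blind forecast that the barriers would rise in the order the methylthio member, the acetoxy member, the chloro member and the cyano member stays open: the calculation does not settle it: in rising order of the barrier in electronic energy above the separated molecules at ωB97M-V/def2-TZVP//B3LYP-D3(BJ)/def2-SVP in the gas phase: the methylthio member, 20.7 kcal/mol, and the chloro member, 21.5 kcal/mol, and the acetoxy member, 21.7 kcal/mol, and the cyano member, 21.7 kcal/mol, about the same. That leaves a range of 1.0 kcal/mol between the lowest and the highest value of the barrier in electronic energy above the separated molecules at ωB97M-V/def2-TZVP//B3LYP-D3(BJ)/def2-SVP in the gas phase in the series. Beside it stands a range of 1.7 kcal/mol between the lowest and the highest value of the barrier in electronic energy above the separated molecules at B3LYP-D3(BJ)/def2-SVP in the gas phase in the series.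

How does the reaction energy look for each member? Start with a reaction energy for the methylthio member of -42.9 kcal/mol in electronic energy between the separate, relaxed molecules of the two sides at ωB97M-V/def2-TZVP//B3LYP-D3(BJ)/def2-SVP in the gas phase. Next stands a reaction energy for the acetoxy member of -44.8 kcal/mol in electronic energy between the separate, relaxed molecules of the two sides at ωB97M-V/def2-TZVP//B3LYP-D3(BJ)/def2-SVP in the gas phase. With chlorine on C8, the calculation has a reaction energy for the chloro member of -45.8 kcal/mol in electronic energy between the separate, relaxed molecules of the two sides at ωB97M-V/def2-TZVP//B3LYP-D3(BJ)/def2-SVP in the gas phase. With the nitrile group there, the same ring closure comes to a reaction energy for the cyano member of -42.2 kcal/mol in electronic energy between the separate, relaxed molecules of the two sides at ωB97M-V/def2-TZVP//B3LYP-D3(BJ)/def2-SVP in the gas phase.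

Then look at the saddle points, and at the two new bonds in each. C1-C6 at the transition state of the methylthio member, 2.19 Å, is shorter than C8-C5, 2.26 Å, and C1-C6 at the transition state of the acetoxy member, 2.25 Å, and C8-C5, 2.23 Å, are about the same. C1-C6 at the transition state of the chloro member, 2.27 Å, is longer than C8-C5, 2.22 Å, and C1-C6 at the transition state of the cyano member, 2.22 Å, is shorter than C8-C5, 2.27 Å.

Distances are one measure, and bond orders are another; the bond orders are of Wiberg's kind, in the IAO basis, at B3LYP-D3(BJ)/def2-SVP. On that measure, C1-C6 and C8-C5 are about equally far along at the transition state of the methylthio member, and C8-C5 and C1-C6 are about equally far along at the transition state of the acetoxy member. Likewise, at the transition state of the chloro member, C8-C5 and C1-C6 are about equally far along, and at the transition state of the cyano member, C1-C6 and C8-C5 are about equally far along. The optimised structures carry a synchronicity of 0.97 at the transition state of the methylthio member and a synchronicity of 0.97 at the transition state of the acetoxy member. Beside them stand a synchronicity of 0.95 at the transition state of the chloro member and a synchronicity of 0.98 at the transition state of the cyano member.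

Where do these saddle points stand on the way from the reactants to the ring? The transition state is early in all four members.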